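I start with the drawing: `N#CC[C:9]#[CH:2].C[S:1][OH:7]>>C[S@:1](/[CH:2]=[CH:9]/CC#N)=[O:7]`. On the left stand two molecules. In the alkyne, C2 is the terminal carbon and carries a hydrogen. C9 is the inner carbon and carries a methylene group, and that methylene group leads on to a cyano group. In the other molecule, S1 carries a methyl group and O7, and O7 carries H7.

Now I read off what must change. C2-S1 forms. C9-H7 forms. O7-H7 breaks. So H7 passes from O7 to C9, and S1 ends up bonded to C2. Two bonds form and one breaks. The link between C9 and C2 is drawn triple on the left and double on the right. The sulfur-oxygen bond is drawn single on the left and double on the right. The methyl group stays on S1, and the methylene group stays on C9.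

The step drawn here, read from left to right, is a syn addition of a sulfenic acid to an alkyne over five centres, giving the vinyl sulfoxide.

The saddle point and the minima on both sides were optimised at B3LYP-D3(BJ)/def2-SVP. Every other level here is a single point on those optimised structures. I have two questions. How high is the barrier at each level? And by how much does the number differ from the level of the geometry?

I fix my terms: here the level is B3LYP-D3(BJ)/def2-SVP in the gas phase, energies are told in electronic energy and a barrier is measured from the separated molecules, save where something else is named. At the geometry's own level, the calculation arrives at a barrier that comes to 7.1 kcal/mol in electronic energy above the separated molecules at B3LYP-D3(BJ)/def2-SVP in the gas phase. The single point with the first of the other two levels yields a barrier that comes to 12.8 kcal/mol in electronic energy above the separated molecules at B3LYP/6-31G(d)//B3LYP-D3(BJ)/def2-SVP in the gas phase. The single point with the second yields a barrier that comes to 12.6 kcal/mol in electronic energy above the separated molecules at M06-2X/6-31G(d)//B3LYP-D3(BJ)/def2-SVP in the gas phase.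

Now I turn to the whole step, from one side of the arrow to the other. I begin again with the geometry's own level, which yields a -29.4 kcal/mol reaction energy in electronic energy between the separate, relaxed molecules of the two sides at B3LYP-D3(BJ)/def2-SVP in the gas phase. The next single point yields a -28.9 kcal/mol reaction energy in electronic energy between the separate, relaxed molecules of the two sides at B3LYP/6-31G(d)//B3LYP-D3(BJ)/def2-SVP in the gas phase. The last one yields a -29.5 kcal/mol reaction energy in electronic energy between the separate, relaxed molecules of the two sides at M06-2X/6-31G(d)//B3LYP-D3(BJ)/def2-SVP in the gas phase.

Back to the barrier, and I take the shifts in the same order. Going from B3LYP-D3(BJ)/def2-SVP to B3LYP/6-31G(d)//B3LYP-D3(BJ)/def2-SVP, in electronic energy in the gas phase, raises the barrier, counted from the separated molecules, by 5.7 kcal/mol. For the remaining single point, going from B3LYP-D3(BJ)/def2-SVP to M06-2X/6-31G(d)//B3LYP-D3(BJ)/def2-SVP, in electronic energy in the gas phase, raises the barrier, counted from the separated molecules, by 5.5 kcal/mol.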